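`c1ccc([C:7]2=[C:6](c3ncco3)[CH2:5][C:9](=[O:3])[CH2:4]2)cc1`

A: Look at the ketone as drawn. It is a five-membered ring. C9 carries O3 and stands between two methylene carbons, C4 and C5. C4 is joined to C7, which bears a phenyl group. C5 is joined to C6, which bears an oxazole ring. C6 and C7 share the double bond of the ring.

B: So both neighbours of C9 are plain methylene carbons, and the two substituted carbons sit one bond further out. What does the step make of that ring?

A: The step is `c1ccc([C:7]2=[C:6](c3ncco3)[CH2:5][C:9](=[O:3])[CH2:4]2)cc1>>[O+:3]#[C-:9].c1ccc([C:7](=[CH2:4])[C:6](c2ncco2)=[CH2:5])cc1`. The step drawn here, read from left to right, is a cheletropic loss of carbon monoxide from a cyclic ketone to a diene.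

B: Then read the changes off the two sides for me.

A: C4-C9 and C5-C9 break, and C9 leaves with O3 as carbon monoxide. C4-C7 and C6-C5 rise to double bonds, and C9-O3 rises to a triple bond. C7-C6 drops to a single bond. The open chain keeps the phenyl group on C7 and the oxazole ring on C6.

B: How high is the barrier for all of this, and how far does the number differ from level to level? Where were the structures found?

A: The saddle point and the minima on both sides were optimised at B3LYP-D3(BJ)/def2-SVP, and each other level is a single point on those structures. The level is B3LYP-D3(BJ)/def2-SVP in the gas phase and the energies are given in electronic energy, unless something else is named; a barrier is counted from the reactant at its lowest located minimum. For this step the calculation finds a barrier in electronic energy above the reactant at its lowest located minimum at B3LYP-D3(BJ)/def2-SVP in the gas phase that comes to 56.8 kcal/mol. The first single point yields a barrier in electronic energy above the reactant at its lowest located minimum at B3LYP-D3(BJ)/6-31G(d)//B3LYP-D3(BJ)/def2-SVP in the gas phase that comes to 55.0 kcal/mol. The second one has a barrier in electronic energy above the reactant at its lowest located minimum at M06-2X/6-311+G(d,p)//B3LYP-D3(BJ)/def2-SVP in the gas phase that comes to 55.3 kcal/mol.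

B: And the two ends of the step, the ketone on one side, carbon monoxide and the diene on the other?

A: At the level of the structures, the step has a reaction energy of 33.6 kcal/mol in electronic energy between the separate, relaxed molecules of the two sides at B3LYP-D3(BJ)/def2-SVP in the gas phase. The first single point brings a reaction energy of 33.3 kcal/mol in electronic energy between the separate, relaxed molecules of the two sides at B3LYP-D3(BJ)/6-31G(d)//B3LYP-D3(BJ)/def2-SVP in the gas phase. The second brings a reaction energy of 26.4 kcal/mol in electronic energy between the separate, relaxed molecules of the two sides at M06-2X/6-311+G(d,p)//B3LYP-D3(BJ)/def2-SVP in the gas phase.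

B: Back to the barrier. What is the shift at each single point, taken in the same order?

A: Set against B3LYP-D3(BJ)/def2-SVP, B3LYP-D3(BJ)/6-31G(d)//B3LYP-D3(BJ)/def2-SVP lowers the barrier, counted from the reactant at its lowest located minimum, by 1.8 kcal/mol, both in electronic energy in the gas phase.

B: And at the second?

A: Set against B3LYP-D3(BJ)/def2-SVP, M06-2X/6-311+G(d,p)//B3LYP-D3(BJ)/def2-SVP lowers the barrier, counted from the reactant at its lowest located minimum, by 1.5 kcal/mol, both in electronic energy in the gas phase.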